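`C[C:8](=[O:2])[C:5](C)=[CH2:1]`

The bonds that have to be made or reworked here are C1-O2, C5-C1, C8-C5 and C8-O2, in this reaction: `C[C:8](=[O:2])[C:5](C)=[CH2:1]>>C[C:8]1=[C:5](C)[CH2:1][O:2]1`. This step is classed by the bonds that change in it: a carbon-oxygen bond forms, a carbon-carbon single bond becomes a double bond, a carbon-carbon double bond becomes a single bond and a carbon-oxygen double bond becomes a single bond; the other members are steps that start from one molecule, taken from a public data set and computed anew, that share this pattern. In the steps of one class the same bonds change and the same ones share an atom; the members have at most 8 non-hydrogen atoms. The starting material is an open-chain ketone with a carbon-carbon double bond next to its carbonyl group. By the labels, O2 is doubly bonded to C8; C8 carries a methyl group and is singly bonded to C5; C5 carries a second methyl group and is doubly bonded to C1; and C1 is a methylene end with two hydrogens. The chain O2, C8, C5, C1 thus has a double bond at each end and a single bond in the middle. C1-O2 forms between the two ends of that chain. C5-C1 drops to a single bond, C8-O2 drops to a single bond, and C8-C5 rises to a double bond. At the transition state the reacting atoms form a ring of four atoms. The product, `C[C:5]1=[C:8](C)[O:2][CH2:1]1`, has a new ring closed through oxygen: C1 is now a ring methylene between C5 and O2, O2 is an ether oxygen between C1 and C8, and C8 and C5 each bear a methyl group on the new ring double bond. The two barriers are taken from the minimum at the reactant end of the path; one level serves throughout, B3LYP-D3(BJ)/def2-SVP in the gas phase, for geometries and harmonic frequencies too; in this class one molecule passes through the saddle point. Zero-point energy is what a molecule's vibrations keep at absolute zero; a barrier takes in its change from starting point to saddle point. -1.3 kcal/mol: that is the correction of this step, whose barrier is 54.2 kcal/mol in electronic energy and 52.9 kcal/mol with zero-point energy. 108 of this class's steps give a median correction of -0.9 kcal/mol; their middle four fifths span -1.6 kcal/mol to -0.3 kcal/mol; the step told here lies inside that range. On a further step of the class take 0.9 kcal/mol off the electronic barrier and keep a margin of 0.7 kcal/mol: that held in at least four of five counted steps. Here: 53.3 kcal/mol with the median correction, 52.9 kcal/mol by the calculation: 0.4 kcal/mol apart, inside the margin.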